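Only the structures were open to the forecaster at the outset, together with the bonds that change, the level and the medium; no number of the calculation was among them. The reaction as drawn is `C1CC1[CH2:5][C:3](=[O:1])[N-:8][Br:6]>>C1CC1[CH2:5][N:8]=[C:3]=[O:1].[Br-:6]`. As drawn, from left to right, this step is a Hofmann rearrangement of an N-haloamide anion to an isocyanate and a halide ion. On the left, N8 is bound to C3 and to Br6 and carries the formal negative charge. C3 also bears the carbonyl oxygen O1 and the methylene carbon C5. A three-membered carbon ring hangs on that methylene group. On the right, C5 stands on N8, C3 is bound to N8 and O1 by double bonds, and bromide stands apart as an ion. Three bonds are at stake: C5-N8 forms, while C5-C3 and N8-Br6 break.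

The forecaster reasoned that the charged nitrogen was set up to expel bromide while C5 moved across with its bonding pair. The forecaster pictured O1 taking up electron density while the carbon-carbon bond loosened. It judged the migratory aptitude of this primary alkyl group to be modest. The forecaster judged that this aptitude would give the barrier of a reaction running at or modestly above room temperature. The forecaster expected C5-C3 at the transition state to be stretched past a normal single bond and short of breaking. The forecaster thought N8-Br6 weak and polarizable, with a stretch that would be coupled to the migration. The forecaster concluded that breaking and forming would be equally advanced and that the transition state would be central.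

Now the calculation. The level is B3LYP-D3(BJ)/def2-TZVP//B3LYP-D3(BJ)/ma-def2-SVP (with p functions on hydrogen) in a conductor-like polarizable continuum model of water and the energies are given in free energy (harmonic, 1 atm), unless something else is named; a barrier is counted from the reactant at its lowest located minimum; the geometries were optimised in that medium too. The path runs in one stage, and its saddle point has a single imaginary frequency of 454i cm-1. The balance of the whole step is a reaction energy in free energy (harmonic, 1 atm) between the separate, relaxed molecules of the two sides at B3LYP-D3(BJ)/def2-TZVP//B3LYP-D3(BJ)/ma-def2-SVP (with p functions on hydrogen) in a conductor-like polarizable continuum model of water that comes to -48.4 kcal/mol.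

How high is the climb to the saddle point? The computed answer is a 10.6 kcal/mol barrier in free energy (harmonic, 1 atm) above the reactant at its lowest located minimum at B3LYP-D3(BJ)/def2-TZVP//B3LYP-D3(BJ)/ma-def2-SVP (with p functions on hydrogen) in a conductor-like polarizable continuum model of water. The blind forecast of 22.0 kcal/mol for the barrier in free energy (harmonic, 1 atm) above the reactant at its lowest located minimum at B3LYP-D3(BJ)/def2-TZVP//B3LYP-D3(BJ)/ma-def2-SVP (with p functions on hydrogen) in a conductor-like polarizable continuum model of water lies 11.4 kcal/mol over the calculated value.

Geometry comes next. The carbon-carbon bond that has to break shows a C5-C3 distance of 1.54 Å at the reactant end of the path and a C5-C3 distance of 1.74 Å at the transition state. The forecast of 1.95 Å for C5-C3 is 0.21 Å longer than the calculated value.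

What of the bond to bromine? The optimised structures have an N8-Br6 distance of 1.97 Å at the reactant end of the path and an N8-Br6 distance of 2.60 Å at the transition state. The forecast of 2.40 Å for N8-Br6 is 0.20 Å shorter than the calculated value.

The new bond to nitrogen has a C5-N8 distance of 2.11 Å and a C5-N8 distance of 1.45 Å at the product end of the path.

Bond orders and charges give a second measure of the same saddle point, and the bond orders are of Wiberg's kind, in the IAO basis and the charges are IAO charges, at B3LYP-D3(BJ)/ma-def2-SVP (with p functions on hydrogen). The bond order of C5-C3 at the transition state, 0.56, is larger than that of N8-Br6, 0.29. The new bond stands at a C5-N8 bond order of 0.26 at the transition state. Around the central carbon the structure has a C3-N8 bond order of 1.76 and an O1-C3 bond order of 1.59.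

Where does the negative charge go? Br6 carries a charge of -0.12 e on Br6 at the reactant end of the path and a charge of -0.73 e on Br6 at the transition state. N8 carries a charge of -0.58 e on N8 at the reactant end of the path and a charge of -0.36 e on N8 at the transition state.

The motion across the saddle point is shared among the three bonds: of the stretching of the three forming and breaking bonds in the imaginary mode, N8-Br6 makes up 41%; of the stretching of the three forming and breaking bonds in the imaginary mode, C5-C3 makes up 37%; of the stretching of the three forming and breaking bonds in the imaginary mode, C5-N8 makes up 21%.

How far has each bond come? N8-Br6 has covered 68% of the way to its product bond order at the transition state; C5-C3 has covered 40% of the way to its product bond order; C5-N8 has covered 25% of the way to its product bond order. By this measure breaking runs ahead of forming, so the forecast that they would be equally advanced does not hold. On average the three forming and breaking bonds stand at 44% of their change in bond order, and the structure has a synchronicity of 0.73 at the transition state.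

What of the place of the saddle point along the path? The blind forecast that the transition state would be central holds: the saddle point is central.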